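`COC(=O)C[N+:9](=[CH2:6])[O-:4].C/[CH:3]=[CH:5]/C=O>>COC(=O)C[N:9]1[CH2:6][C@@H:3](C)[C@H:5](C=O)[O:4]1`

`C1CC1[N+:9](=[CH2:6])[O-:4].C/[CH:3]=[CH:5]/C=O>>C[C@H:3]1[CH2:6][N:9](C2CC2)[O:4][C@@H:5]1C=O`

One class holds both reactions shown: taken from left to right as drawn, either one is a 1,3-dipolar cycloaddition of a nitrone to an alkene.

One change separates the two drawings: the group on N9. The (methoxycarbonyl)methyl member has a (methoxycarbonyl)methyl group there, and the cyclopropyl member has a cyclopropyl group. Left-hand side of each: two separate molecules. One is the nitrone, where N9 has a formal plus charge, a double bond to the methylene carbon C6 and a single bond to O4, which has the formal minus charge. The other is the unsaturated aldehyde, identical in both members, with its double bond between C3 and C5, a methyl group on C3 and a formyl group on C5. Right-hand side of each: one neutral molecule, with a five-membered ring running N9, C6, C3, C5, O4 and back to N9. Bonds, for both members: C6-C3 forms and O4-C5 forms. C6-N9 drops to a single bond, and C3-C5 drops to a single bond. The changed group sits directly on N9, an atom whose bonds change, on both sides; on the right-hand side N9 is the ring nitrogen. In the (methoxycarbonyl)methyl member a methylene carbon makes the link to N9, and the ester group is attached to that methylene. In the cyclopropyl member a carbon of the three-membered ring makes the link.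

A difference of 1.0 kcal/mol or less is too close to call; above that, the lower reaction energy is the more negative or less positive one; one definition serves both members: right-hand side less left-hand side, taken between the separate, relaxed molecules of the two sides; reactants and products keep the structures optimised at B3LYP-D3(BJ)/def2-SVP, at whichever level their energy is computed; only the level changes; the reaction energies stay electronic and in the gas phase. For the reaction energy at B3LYP-D3(BJ)/def2-SVP the calculation returns -29.0 kcal/mol for the (methoxycarbonyl)methyl member and -25.5 kcal/mol for the cyclopropyl member; the two differ by 3.5 kcal/mol, with the (methoxycarbonyl)methyl member the lower. At B3LYP-D3(BJ)/def2-TZVP the reaction energy of the (methoxycarbonyl)methyl member is -19.7 kcal/mol and that of the cyclopropyl member -18.8 kcal/mol: a difference of 0.9 kcal/mol, too close to call. The difference, the cyclopropyl member's reaction energy less the (methoxycarbonyl)methyl member's, is what a formal exchange would cost or give: the cyclopropyl member's reaction forwards together with the (methoxycarbonyl)methyl member's backwards. The shifts from B3LYP-D3(BJ)/def2-SVP to B3LYP-D3(BJ)/def2-TZVP are +9.3 kcal/mol (the (methoxycarbonyl)methyl member) and +6.7 kcal/mol (the cyclopropyl member): the difference goes from +3.5 kcal/mol to +0.9 kcal/mol, a change of 2.6 kcal/mol. For 286 pairs from 353 reactions of the class, signs aside, the median is 7.1 kcal/mol for a reaction energy's shift and 0.6 kcal/mol for a difference's change, and 1.1 kcal/mol bounds the change in eight pairs out of ten; for the 195 pairs that can be ranked at B3LYP-D3(BJ)/def2-SVP, the ranking at B3LYP-D3(BJ)/def2-TZVP is the same in 176, reversed in none and too close to call in 19; that count includes this pair. If the pair is a new one of this class, take the difference at B3LYP-D3(BJ)/def2-TZVP to be its value at B3LYP-D3(BJ)/def2-SVP: within 1.1 kcal/mol of that value eight times out of ten; in 176 of the 195 ranked pairs the lower member stays the same; the 0.6 kcal/mol of a difference compares with 7.1 kcal/mol for a reaction energy on its own: at least double; the 1.1 kcal/mol reflects how the differences scatter, not how accurate either level is. This pair's own difference changes by 2.6 kcal/mol between the two settings, outside the rule's 1.1 kcal/mol; the ranking that can be given at B3LYP-D3(BJ)/def2-SVP, with the (methoxycarbonyl)methyl member lower, is too close to call at B3LYP-D3(BJ)/def2-TZVP.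

How often such an estimate holds was counted on some computed cases of the class; for further cases it may hold less often.

B3LYP-D3(BJ)/def2-TZVP puts the reaction energies too high: on the same geometries ωB97M-V/def2-TZVP gives -31.4 kcal/mol for the (methoxycarbonyl)methyl member and -30.6 kcal/mol for the cyclopropyl member.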